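`CC(=O)[N-:9]/[N+:8](C)=[N:3]/C(F)(F)F.FC(F)(F)[C:6]#[CH:5]>>CC(=O)[N:9]1[N:8](C)[N:3](C(F)(F)F)[CH:5]=[C:6]1C(F)(F)F`

`CC(=O)[N-:9]/[N+:8](C)=[N:3]/C(F)(F)F.Cl[C:6]#[CH:5]>>CC(=O)[N:9]1[N:8](C)[N:3](C(F)(F)F)[CH:5]=[C:6]1Cl`

The pair shown is made of two reactions of a single class: from left to right as drawn, a 1,3-dipolar cycloaddition of an azimine to an alkyne each time.

The one change between the two reactions stands on C6: the trifluoromethyl member has a trifluoromethyl group on that carbon, the chloro member a chlorine atom. The left-hand side of each reaction holds two separate molecules. One is the same azimine in both members, a chain of the three nitrogens N9, N8 and N3, with an acetyl group on N9, a methyl group on N8 and a trifluoromethyl group on N3; N9 bears the formal negative charge, N8 the formal positive charge, and a double bond joins N8 to N3. The other is the alkyne, with a triple bond between C5 and C6 and a hydrogen on C5. The right-hand side of each reaction holds one molecule, a five-membered ring of N9, N8, N3, C5 and C6 that bears no formal charges. It has two new bonds, N3-C5 and N9-C6. No bond between labelled atoms is gone, but N3-N8 drops to a single bond, and C5-C6, triple on the left-hand side, is double on the right-hand side. On both sides the varied group stands directly on C6, an atom whose bonds change; on the right-hand side, C6 links it to N9 and C5.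

A difference of 1.0 kcal/mol or less is too close to call; above that, the lower reaction energy is the more negative or less positive one; neither the level nor the medium changes: each number is a reaction energy at B3LYP-D3(BJ)/def2-SVP in the gas phase; the four numbers rest on the structures optimised at B3LYP-D3(BJ)/def2-SVP, on which the harmonic frequencies are computed at the same level; both reaction energies are defined alike: the difference between the separate, relaxed molecules of the two sides, with the left-hand side subtracted; the zero-point-corrected energy of a molecule is its electronic energy together with what its harmonic vibrations hold at absolute zero.

In electronic energy, -69.0 kcal/mol is computed as the reaction energy of the trifluoromethyl member, -65.5 kcal/mol as that of the chloro member, so that the trifluoromethyl member lies 3.5 kcal/mol lower.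

Taken in the zero-point-corrected energy, the reaction energy is -64.9 kcal/mol in the trifluoromethyl member's case and -61.6 kcal/mol in the chloro member's; the two differ by 3.3 kcal/mol, with the trifluoromethyl member the lower.

The difference, the chloro member's reaction energy less the trifluoromethyl member's, is itself a reaction energy: that of a formal exchange, the chloro member's reaction run forwards and the trifluoromethyl member's run backwards.

Between electronic energy and the zero-point-corrected energy the shifts in reaction energy are +4.1 kcal/mol for the trifluoromethyl member, +3.9 kcal/mol for the chloro member; the difference reads +3.5 kcal/mol in electronic energy and +3.3 kcal/mol in the zero-point-corrected energy and so changes by 0.2 kcal/mol.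

From 377 reactions of this class 570 pairs were formed and counted: signs aside, the median is 4.0 kcal/mol for a reaction energy's shift and 0.2 kcal/mol for a difference's change, and 0.4 kcal/mol bounds the change in eight pairs out of ten; a lower member can be named in electronic energy in 447 pairs: in the zero-point-corrected energy the same member is lower in 431, the other in none, and the call is too close in 16; this pair was itself counted.

If the pair is a new one of this class, estimate the difference in the zero-point-corrected energy by the one in electronic energy; eight times out of ten the two lie within 0.4 kcal/mol; the ranking is kept in 431 of 447 ranked pairs; one reaction energy alone shifts by 4.0 kcal/mol in the median, at least double the 0.2 kcal/mol of a difference; the counts compare one setting with the other and give no verdict on the harmonic treatment.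

This pair's own difference changes by 0.2 kcal/mol between the two settings, within the rule's 0.4 kcal/mol; the trifluoromethyl member stays the lower member, in electronic energy and in the zero-point-corrected energy.

How often such an estimate holds was counted on some computed cases of the class; for further cases it may hold less often.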